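What does this step do to its atoms, and how high is its barrier?

Start with the groups on the reacting atoms in the drawing: `C=C([N:7]=C)[C:3](CO)=[CH2:1]>>C=C1[N+:7](=C)[CH2:1][C-:3]1CO`. What changes in this step is this: a carbon-nitrogen bond forms and a carbon-carbon double bond becomes a single bond; the class of this step holds steps that start from one molecule, taken from a public data set and computed anew, that share one pattern of such changes with it. Of a structure only the changing bonds, and which of them have an atom in common, decide on membership; 10 non-hydrogen atoms is the largest member's size.

The reactant is one open chain with no ring and no formal charge. C1 is a terminal methylene carbon with two hydrogens, held by a double bond to C3. C3 bears a hydroxymethyl group, and its remaining bond goes to an unlabelled carbon. That carbon carries a methylene end of its own through a double bond, and it is also joined to N7. N7 has a double bond to a further methylene end. Reading along the chain, C1 and N7 stand at the two ends of a stretch of four atoms, with C3 and the unlabelled carbon between them. In this step the new bond C1-N7 forms. C3-C1 drops to a single bond. The product holds a four-membered ring made of N7, C1, C3 and the unlabelled carbon. In that ring N7 bears a formal positive charge, and C3 bears a formal negative charge beside its hydroxymethyl group. C1 is now a methylene link between N7 and C3.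

The two barriers are taken from the minimum at the reactant end of the path; one level serves throughout, B3LYP-D3(BJ)/def2-SVP in the gas phase, for geometries and harmonic frequencies too; in this class one molecule passes through the saddle point. Zero-point energy is what a molecule's vibrations keep at absolute zero; a barrier takes in its change from starting point to saddle point. With zero-point energy the barrier of this step reads 58.2 kcal/mol, in electronic energy 59.9 kcal/mol: they differ by the correction, -1.7 kcal/mol. 77 steps of the class are counted: their median correction is -2.0 kcal/mol, and four of five run from -2.7 kcal/mol to -1.3 kcal/mol; this step's correction lies inside that range. To estimate a further step of this class, take 2.0 kcal/mol off its electronic barrier and expect to be within 0.7 kcal/mol, as for at least four in five counted steps. On this step the rule predicts 57.9 kcal/mol, the calculation finds 58.2 kcal/mol, 0.3 kcal/mol away, inside the margin.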